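A: Begin with what the forecaster could see. It had the drawn structures, the list of bonds that change, and the questions asked. It had no energy, no distance and no bond order from any calculation.

B: And the structures themselves?

A: The reactant is `CC(C)/N=N\O`. With labels the whole step is `C[CH:7](/[N:2]=[N:9]\O)[CH3:6]>>C[C-:7]=[N+:2]=[N:9]O.[CH4:6]`. C7 carries H7, the methyl carbon C6, a second methyl group and N2. N2 is doubly bonded to N9, and N9 bears the hydroxyl group.

B: What has to happen, read off the drawing?

A: C7-C6 breaks, C7-H7 breaks, and C6-H7 forms. H7 and C6 leave the same carbon as methane, `[CH4:6]`. What stays is `C[C-:7]=[N+:2]=[N:9]O`, drawn with a negative formal charge on C7 and a positive one on N2. The three reacting atoms C6, C7 and H7 make a ring of three atoms at the saddle point.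

B: How did the forecaster get from that to a barrier?

A: The forecaster reasoned that two bonds are given up while only one new bond comes back. It argued that the hydrogen would have to bridge two carbons that are themselves moving apart, so that overlap should be poor. The forecaster thought the neighbouring nitrogen pair would take up the lone pair emerging on C7. That help was expected to be the one thing bringing the cost beneath that of a plain alkane.

B: And the look of the transition state?

A: The forecaster judged that the products should lie above the reactant. From this it inferred that the saddle point would look like the products. It guessed a forming bond to C6 still stretched, and it guessed a breaking bond to C7 that would be the shorter of the two yet clearly lengthened.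

B: Then to the calculation. What does the triangle look like?

A: The calculation gives C6-H7 at 1.35 Å and C7-H7 at 1.23 Å and C7-C6 at 2.19 Å at the transition state. For reference it gives a C7-H7 distance of 1.10 Å at the reactant end of the path and a C7-C6 distance of 1.53 Å. Between the two bonds to hydrogen, C7-H7 at the transition state, 1.23 Å, is shorter than C6-H7, 1.35 Å.

B: Distances are one gauge. How far have the bonds changed?

A: A convention is needed here: the bond orders are of Wiberg's kind, in the IAO basis and the charges are IAO charges, at B3LYP-D3(BJ)/def2-SVP. The calculation then finds a C6-H7 bond order of 0.38 at the transition state, a C7-H7 bond order of 0.54 and a C7-C6 bond order of 0.41. As progress, C7-C6 stands at 59% of its change in bond order, while C6-H7 stands at 39% of its change in bond order.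

B: And the remaining bond to hydrogen?

A: By the same gauge, C7-H7 stands at 41% of its change in bond order. Over the whole triangle, on average the three forming and breaking bonds stand at 47% of their change in bond order.

B: Does the nitrogen side take part at the saddle point?

A: The calculation finds a C7-N2 bond order of 1.47 and an N9-N2 bond order of 1.71. The charges at the carbon centre are a charge of -0.01 e on C7 at the reactant end of the path and a charge of -0.07 e on C7 at the transition state.

B: Is there any intermediate on the way?

A: According to the calculation, the path runs in one stage, with a synchronicity of 0.86 at the transition state.

B: Now the energy. Under which convention?

A: For everything that comes next, the level is ωB97M-V/def2-TZVP//B3LYP-D3(BJ)/def2-SVP in the gas phase and the energies are given in electronic energy, unless something else is named; a barrier is counted from the minimum at the reactant end of the path. The calculation gives a barrier of 85.3 kcal/mol in electronic energy above the minimum at the reactant end of the path at ωB97M-V/def2-TZVP//B3LYP-D3(BJ)/def2-SVP in the gas phase. Across the step it gives a reaction energy of 54.1 kcal/mol in electronic energy between the minima at the two ends of the path at ωB97M-V/def2-TZVP//B3LYP-D3(BJ)/def2-SVP in the gas phase.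

B: How does the barrier depend on the functional?

A: In the calculation, the same saddle point gives a barrier in electronic energy above the minimum at the reactant end of the path in the gas phase of 77.4 kcal/mol at B3LYP-D3(BJ)/def2-SVP, 84.6 kcal/mol at M06-2X/def2-TZVP and 85.3 kcal/mol at ωB97M-V/def2-TZVP.

B: Then the verdicts, guess by guess. The barrier?

A: On the height, the blind forecast of 72.0 kcal/mol for the barrier in electronic energy above the minimum at the reactant end of the path at ωB97M-V/def2-TZVP//B3LYP-D3(BJ)/def2-SVP in the gas phase came out 13.3 kcal/mol too low.

B: The forming bond?

A: For the hydrogen arriving at the methyl carbon, the blind forecast of 1.40 Å for C6-H7 at the transition state came out 0.05 Å too long, which counts as a hit.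

B: The breaking bond to hydrogen?

A: On that side of the triangle, the forecast of 1.34 Å for C7-H7 came out 0.11 Å too long, which counts as a hit.

B: And the position along the path?

A: On that point, the blind forecast that the transition state would be late does not hold: the saddle point is central.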